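What can be read off the drawing before any energy is asked for? In `[H]/N=[C:8](/N)[N:6](C)/[C:9](N)=[N:2]/[H]` the central nitrogen N6 carries a methyl group and links two amidine carbons, C8 and C9. Each of these carbons also bears an amino group and an imine nitrogen with one hydrogen; the imine nitrogen on C9 is N2. In `[H]/N=[C:8](/N)[NH:2]/[C:9](N)=[N:6]/C` the link between C8 and C9 is N2, still with its hydrogen, and N6 keeps its methyl group but is now the imine nitrogen on C9.

Which bonds have to change for that? N2-C8 forms and C8-N6 breaks. C9-N6 rises to a double bond, and N2-C9 drops to a single bond. The amidine carbon C8 thus passes from one nitrogen on C9 to the other, while C9 holds on to both. At the saddle point the reacting atoms N2, C8, N6 and C9 form a ring of four atoms.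

How high does such a ring lie, and from where is the height counted? A convention is needed before any number means anything: barriers are counted from the minimum at the reactant end of the path; unless something else is named they are given in electronic energy, in the gas phase, at B3LYP-D3(BJ)/def2-SVP. The saddle point and the minima on both sides were optimised at B3LYP-D3(BJ)/def2-SVP, and every other level is a single point on those structures.

What does each level make of the barrier? Here the sceptic wants all four side by side: keeping the structures of the saddle point and of the minima on both sides as B3LYP-D3(BJ)/def2-SVP gave them, the barrier in electronic energy above the minimum at the reactant end of the path in the gas phase is 48.3 kcal/mol at B3LYP-D3(BJ)/def2-SVP, 47.3 kcal/mol at B3LYP/def2-SVP, 49.2 kcal/mol at M06-2X/def2-TZVP and 47.5 kcal/mol at ωB97M-V/def2-TZVP.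

And the energy between the two ends? The geometry's own level yields a reaction energy of -2.8 kcal/mol in electronic energy between the minima at the two ends of the path at B3LYP-D3(BJ)/def2-SVP in the gas phase. Next stands a reaction energy of -4.0 kcal/mol in electronic energy between the minima at the two ends of the path at B3LYP/def2-SVP//B3LYP-D3(BJ)/def2-SVP in the gas phase. The third level brings a reaction energy of -2.6 kcal/mol in electronic energy between the minima at the two ends of the path at M06-2X/def2-TZVP//B3LYP-D3(BJ)/def2-SVP in the gas phase, and the fourth brings a reaction energy of -2.6 kcal/mol in electronic energy between the minima at the two ends of the path at ωB97M-V/def2-TZVP//B3LYP-D3(BJ)/def2-SVP in the gas phase.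

How far is each of the two levels with the other basis set from the geometry's own level in the barrier? For the one, set against B3LYP-D3(BJ)/def2-SVP, M06-2X/def2-TZVP//B3LYP-D3(BJ)/def2-SVP moves the barrier, counted from the minimum at the reactant end of the path, by 0.8 kcal/mol, which counts as about the same, both in electronic energy in the gas phase. For the other, set against B3LYP-D3(BJ)/def2-SVP, ωB97M-V/def2-TZVP//B3LYP-D3(BJ)/def2-SVP moves the barrier, counted from the minimum at the reactant end of the path, by 0.9 kcal/mol, which counts as about the same, both in electronic energy in the gas phase.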